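Let us start with what hangs on the reacting atoms, so here is the whole step on the board: `C[C:1]#[N+:3][CH2-:8].COC(OC)[C:9]#[C:2]C>>COC(OC)[C:9]1=[C:2](C)[C:1](C)=[N:3][CH2:8]1`. On the left-hand molecule, C1 carries a methyl group and is bound to N3, and N3 is bound to the bare methylene end C8. On the alkyne, C2 carries a methyl group and C9 carries a dimethoxymethyl group, whose central carbon holds two methoxy groups. Two bonds form, C1-C2 and C8-C9, and they close a five-membered ring. C2-C9 and C1-N3 are each drawn triple on the left and double on the right.

As drawn, from left to right, this step is a 1,3-dipolar cycloaddition of a nitrile ylide to an alkyne.

Now we put ourselves in the place of someone who has only these drawings. The forecaster reasoned that nitrile ylides are among the most reactive dipoles. It reasoned that the carbanion end C8 lies very high in energy. It also pictured the dipole as bent and concluded that little distortion would be needed on the way to the saddle point. Against that, the forecaster judged an alkyne to be a poorer partner than an alkene. The forecaster expected a low but still noticeable barrier because it judged both partners to be substituted at the reacting atoms. For the far end of the step, one would expect a very negative reaction energy. The forecaster reasoned that pi bonds of the two partners give way to two new single bonds and that the charge separation of the ylide is discharged.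

So how high is the climb? Before we write a number down, energies are given in electronic energy at ωB97M-V/def2-TZVP//B3LYP-D3(BJ)/def2-SVP in the gas phase, unless something else is named, and a barrier is counted from the separated molecules. For this saddle point the calculation gives a barrier in electronic energy above the separated molecules at ωB97M-V/def2-TZVP//B3LYP-D3(BJ)/def2-SVP in the gas phase that comes to 7.5 kcal/mol.

The blind forecast of 9.0 kcal/mol for the barrier in electronic energy above the separated molecules at ωB97M-V/def2-TZVP//B3LYP-D3(BJ)/def2-SVP in the gas phase came out 1.5 kcal/mol too high, which counts as a hit.

Now we keep the structures and change the method, and with the saddle point and the minima on both sides kept as optimised at B3LYP-D3(BJ)/def2-SVP, the barrier in electronic energy above the separated molecules in the gas phase comes to 4.9 kcal/mol at B3LYP-D3(BJ)/def2-SVP, 10.6 kcal/mol at B3LYP/6-31G(d), 3.4 kcal/mol at B3LYP-D3(BJ)/6-31G(d), 7.1 kcal/mol at B3LYP-D3(BJ)/def2-TZVP and 7.5 kcal/mol at ωB97M-V/def2-TZVP. We can take those values one at a time against the level of the geometry. Going from B3LYP-D3(BJ)/def2-SVP to B3LYP/6-31G(d)//B3LYP-D3(BJ)/def2-SVP, in electronic energy in the gas phase, raises the barrier, counted from the separated molecules, by 5.7 kcal/mol. The second comparison starts from the same place: going from B3LYP-D3(BJ)/def2-SVP to B3LYP-D3(BJ)/6-31G(d)//B3LYP-D3(BJ)/def2-SVP, in electronic energy in the gas phase, lowers the barrier, counted from the separated molecules, by 1.5 kcal/mol. The third one stays with the same functional: going from B3LYP-D3(BJ)/def2-SVP to B3LYP-D3(BJ)/def2-TZVP//B3LYP-D3(BJ)/def2-SVP, in electronic energy in the gas phase, raises the barrier, counted from the separated molecules, by 2.2 kcal/mol.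

Where does the step lead? The step has a reaction energy in electronic energy between the minima at the two ends of the path at ωB97M-V/def2-TZVP//B3LYP-D3(BJ)/def2-SVP in the gas phase that comes to -92.6 kcal/mol. It also has a reaction energy in electronic energy between the minima at the two ends of the path at B3LYP-D3(BJ)/def2-SVP in the gas phase that comes to -87.1 kcal/mol. The calculation adds a reaction energy in electronic energy between the separate, relaxed molecules of the two sides at ωB97M-V/def2-TZVP//B3LYP-D3(BJ)/def2-SVP in the gas phase that comes to -97.7 kcal/mol. The blind forecast of -70.0 kcal/mol for the reaction energy in electronic energy between the separate, relaxed molecules of the two sides at ωB97M-V/def2-TZVP//B3LYP-D3(BJ)/def2-SVP in the gas phase came out 27.7 kcal/mol too high.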